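The bonds to be made and broken are those of `c1cc([C:5]2=[CH:2][C@@H:4]3CC[C@H:1]2[C:6]3=[O:3])ccn1>>[O+:3]#[C-:6].c1cc([C:5]2=[CH:1]CC[CH:4]=[CH:2]2)ccn1`: C4-C6 and C1-C6 break, and C4-C2 and C5-C1 each rise to a double bond. As drawn, from left to right, this step is a cheletropic loss of carbon monoxide from a cyclic ketone to a diene. The reactant `[O:3]=[C:6]1[C@@H:1]2CC[C@H:4]1[CH:2]=[C:5]2c1ccncc1` is a bicyclic ketone. Its six-membered carbocycle runs through C1, C5, C2, C4 and two methylene groups that are bonded to each other. The carbonyl carbon C6 is bonded to C1 and to C4, a one-atom link across that ring, and carries O3 as its third neighbour. C6 thereby closes two five-membered rings, one through C2 and C5, the other through the two methylene groups. C1 and C4 each carry one hydrogen and each have three carbon neighbours: C1 is bonded to C5, C6 and a methylene group, C4 to C2, C6 and the other methylene group. The ring's drawn double bond is C2-C5. C2 carries one hydrogen. C5 carries the one substituent of the skeleton, a pyridine ring joined through the ring carbon opposite its nitrogen. That ring stands on a reacting atom, next to C1 and C2, and the carbonyl group stands on C1 and C4 alike. The two methylene groups carry only hydrogen. Two molecules come out of the step. One is carbon monoxide `[C-:6]#[O+:3]`, made up of C6 and O3, with a formal positive charge on O3 and a formal negative charge on C6. C6-O3, a double bond in the ketone, rises to a triple bond as drawn. The other is the diene `[CH:4]1=[CH:2][C:5](c2ccncc2)=[CH:1]CC1`, in which the six-membered ring of C1, C5, C2, C4 and the two methylene groups stays closed. C2-C5 drops to a single bond and joins the two double bonds C5-C1 and C4-C2. C1 and C4 are the ends of the diene, C5 and C2 its inner carbons. The pyridine ring stays on C5, and C2 keeps its hydrogen. No pair of atoms unbonded in the reactant becomes bonded in the products. Counted from the minimum at the reactant end of the path, the energies are electronic, at B3LYP-D3(BJ)/def2-SVP in the gas phase; how far a bond has come is measured by the share made of its change in Wiberg bond order from end to end of the path. 34.5 kcal/mol is the barrier, +7.9 kcal/mol the reaction energy. The saddle point has C4-C6 at 2.16 Å (bond order 0.36) and C1-C6 at 2.06 Å (bond order 0.42). On the mean the two breaking bonds have come 57% of their way at the saddle point; the 333 steps of its class computed alike show a median of 58%, eight of ten between 56% and 60%: this step lies at the lower edge of that span, within a point of its end. Up to a reaction energy of +28.4 kcal/mol, their median, these steps make up the less uphill half, with saddle points at a median of 57%; the other half at 58%: within a point of each other: in this class the two halves do not part; this step is of the less uphill half. Beside two other classes computed alike, from the most downhill on, each with its median reaction energy and the median of how far the bonds have come at its saddle points: an intramolecular Diels-Alder reaction, 166 steps: -36.3 kcal/mol, 35%; a [2+2] cycloaddition of a ketene with a carbonyl compound to a beta-lactone, 342 steps: -30.7 kcal/mol, 34%; this step's class, 333 steps: +28.4 kcal/mol, 58%. A next step of this step's class has 2 points to allow for around the class's median: eight of ten or more of its steps keep within that.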